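One bond has to be made and one has to be broken in `CO[C:2](=[CH2:8])[CH2:1][S@@:6](C)=[O:9]>>CO[C:2]([CH2:8][O:9][S:6]C)=[CH2:1]`: C8-O9 forms and C1-S6 breaks. Follow the atoms and you see what else has to give. O9 is bonded to S6, S6 is bonded to C1, C2 carries the methoxy group, and C8 is the methylene end of the double bond. C8-C2 drops to a single bond, C2-C1 rises to a double bond, and S6-O9 drops to a single bond. At the transition state the reacting atoms form a ring of five atoms. Which atoms are they? C1, C2, C8, O9 and S6.

As drawn, from left to right, this step is a [2,3]-sigmatropic rearrangement of an allylic sulfoxide or selenoxide (the Mislow-Evans type).

Now, how high is the barrier of this step? And when you quote it, which kind of energy do you mean, and from which starting point do you count? Let us fix the ground first. For all that comes, unless the sentence names something else, read every energy as electronic energy at ωB97M-V/def2-TZVP on geometries from B3LYP-D3(BJ)/def2-SVP in the gas phase and every barrier as measured from the reactant at its lowest located minimum.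

Start with the bare electronic energy, where the calculation places the saddle point at a barrier of 33.5 kcal/mol at ωB97M-V/def2-TZVP//B3LYP-D3(BJ)/def2-SVP in the gas phase, in electronic energy, above the reactant at its lowest located minimum. Now walk up the ladder of energies with me, one rung at a time. Take in zero-point energy and you arrive at a barrier of 32.3 kcal/mol at ωB97M-V/def2-TZVP//B3LYP-D3(BJ)/def2-SVP in the gas phase, in electronic energy with zero-point energy, above the reactant at its lowest located minimum. What does enthalpy give you? The answer is a barrier of 32.1 kcal/mol at ωB97M-V/def2-TZVP//B3LYP-D3(BJ)/def2-SVP in the gas phase, in enthalpy, above the reactant at its lowest located minimum. And free energy? Here you have a barrier of 32.8 kcal/mol at ωB97M-V/def2-TZVP//B3LYP-D3(BJ)/def2-SVP in the gas phase, in free energy (harmonic, 1 atm), above the reactant at its lowest located minimum. Give the low modes their own treatment and you have a barrier of 32.5 kcal/mol at ωB97M-V/def2-TZVP//B3LYP-D3(BJ)/def2-SVP in the gas phase, in free energy (low modes after Grimme, 1 atm), above the reactant at its lowest located minimum.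

One setting remains, the standard state. For a dissolved species, the standard state of a free energy is the fixed concentration to which its value refers. On that footing you find a barrier of 32.8 kcal/mol at ωB97M-V/def2-TZVP//B3LYP-D3(BJ)/def2-SVP in the gas phase, in free energy (harmonic, 1 M), above the reactant at its lowest located minimum, and beside it a barrier of 32.5 kcal/mol at ωB97M-V/def2-TZVP//B3LYP-D3(BJ)/def2-SVP in the gas phase, in free energy (low modes after Grimme, 1 M), above the reactant at its lowest located minimum.

So much for the kind of energy. Now ask yourself where the count begins. Every value so far starts from the reactant at its lowest located minimum. The path, though, has a minimum of its own at its reactant end, and you can count from there as well. The climb from that starting point comes out as a barrier of 32.6 kcal/mol at ωB97M-V/def2-TZVP//B3LYP-D3(BJ)/def2-SVP in the gas phase, in electronic energy, above the minimum at the reactant end of the path.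

Last question: where does the step lead? The step has a -6.7 kcal/mol reaction energy at B3LYP-D3(BJ)/def2-SVP in the gas phase, in electronic energy, between the minima at the two ends of the path. The calculation finds a 5.5 kcal/mol reaction energy at ωB97M-V/def2-TZVP//B3LYP-D3(BJ)/def2-SVP in the gas phase, in electronic energy, between the minima at the two ends of the path.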